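Notes to self, starting with what sits where in the drawing: `CC(C)(C)[C:2]1=[CH:1][CH2:9][O:8][S@@:4](=O)[CH2:5]1>>CC(C)(C)[C:2]([CH:1]=[CH2:9])=[CH2:5].O=[S:4]=[O:8]`. A tert-butyl group sits on C2, a ring carbon with its two ring neighbours C1 and C5 and no hydrogen of its own. The step drawn here, read from left to right, is a retro-hetero-Diels-Alder loss of sulfur dioxide from a sultine to a diene.

The reactant `CC(C)(C)[C:2]1=[CH:1][CH2:9][O:8][S@@:4](=O)[CH2:5]1` is a six-membered ring, and going round it gives C2, C1, C9, O8, S4, C5 and back to C2. C2 and C1 share the one carbon-carbon double bond of the ring, and C1 carries one hydrogen. C9 and C5 are methylene groups. C9 is joined to the ring oxygen O8, while C5 is joined directly to the sulfur S4. So S4 lies between O8 and C5 in the ring. It also carries a second oxygen outside the ring, doubly bonded, and it is a stereocentre as drawn.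

Two bonds break, C5-S4 and C9-O8, and that opens the ring on both sides of the O8-S4 unit. The remaining four changes are changes of bond order. In the diene `[CH2:9]=[CH:1][C:2](=[CH2:5])C(C)(C)C`, C5-C2 rises to a double bond, C1-C9 rises to a double bond, and C2-C1 drops to a single bond. C5 and C9 are now methylene ends of an open chain. O8-S4 rises to a double bond, which gives sulfur dioxide `O=[S:4]=[O:8]`, with S4 bearing its two oxygens. The tert-butyl group stays on C2.

Gas phase, electronic energies, barriers from the reactant at its lowest located minimum; the geometries come from B3LYP-D3(BJ)/def2-SVP. The path computed for this step runs through the exo saddle point, though the endo one is lower in energy. At B3LYP/def2-SVP this step's barrier is 22.2 kcal/mol, at B3LYP-D3(BJ)/def2-SVP 21.7 kcal/mol: a move by -0.5 kcal/mol. Over 82 steps of the class, computed alike, that change has a median of -0.5 kcal/mol; its middle eight tenths run from -2.0 kcal/mol to +0.2 kcal/mol: this step lies inside that span. Between B3LYP/def2-SVP and B3LYP-D3(BJ)/def2-SVP the class's median move is small, -0.5 kcal/mol: on a next step of this class computed alike it is the allowance that counts: 1.5 kcal/mol around the barrier at B3LYP/def2-SVP with the median added, as in eight of ten or more of these steps. On this step itself 22.2 kcal/mol with the median added gives 21.7 kcal/mol, 0.0 kcal/mol from the 21.7 kcal/mol at B3LYP-D3(BJ)/def2-SVP: within that allowance; without the median added the miss is 0.5 kcal/mol; this step is itself among the 82 steps counted.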